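What is each labelled atom in its molecule before anything moves? `C/[C:7](N[C:9](O)=[O:5])=[CH:11]/N>>C[C@:7]12N[C@@:9]1(O)[O:5][C@H:11]2N` is the first reaction, and it carries four labels. C7 is an alkene carbon that bears a methyl group and the nitrogen of a carbamic acid group. C11 is the other alkene carbon, with one hydrogen and an amino group on it. C9 is the carbonyl carbon of the carbamic acid group, held between that nitrogen and a hydroxyl group. O5 is its carbonyl oxygen. The reactant is an open chain.

Which bonds have to change to reach the right-hand side? C9-C7 forms, and C11-O5 forms. C7-C11 drops to a single bond, and C9-O5 drops to a single bond. Two bonds form, and two double bonds become single. At the transition state the reacting atoms form a ring of four atoms. What is there at the end that was absent at the start? The product holds two fused rings, one of three atoms and one of four. The three-atom ring contains the nitrogen of the former carbamic acid group, and the four-atom ring contains the former carbonyl oxygen. The methyl, hydroxyl and amino groups are all still in place, and three carbon atoms of the product are drawn as stereocentres.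

Now the same questions for the other case. `[H]/N=C1\O[C@H](C)[C@@H:3]1[NH2:1]>>C[C@H]1OC(=N)[C-:3]1[NH3+:1]` is the second reaction, and it carries two labels. Its reactant is already a ring of four atoms: an oxygen, a carbon with a methyl group, a carbon with an amino group, and a carbon with an exocyclic imino group. C3 is the ring carbon with the amino group. N1 is the nitrogen of that amino group, and H3 is the hydrogen on C3. What changes? C3-H3 breaks, and N1-H3 forms. One bond forms and one breaks, and H3 ends on the atom next to the one it left. In the product C3 is drawn with a formal negative charge, and N1 is drawn with a formal positive charge as part of an ammonium group. The ring, the methyl group and the imino group stand on both sides of the arrow.

Where are the two alike, going by the drawings? Each molecule holds carbon, nitrogen and oxygen, each has a methyl group, and each has an amino group on one of its labelled carbons. A four-atom ring with one oxygen in it appears in both schemes. Where do they part? The first reaction builds its rings from a chain and ends with no formal charge. The second reaction keeps its ring and ends with two formal charges. The heavy-atom skeleton is rebuilt in the first reaction and kept in the second. And which atoms take part in the bonds made and cut? On that point, one or more of the bonds that form or break in the second reaction end at a hydrogen atom, in the first reaction none does; both start from one molecule and end as one.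

Before any barrier can be read, what has to be known about how it is counted? All barriers here stand at ωB97M-V/def2-TZVP on geometries from B3LYP-D3(BJ)/def2-SVP in the gas phase; each barrier is counted from the minimum at the reactant end of the path. And where do the corrections beyond the electronic energy come from? The frequencies at B3LYP-D3(BJ)/def2-SVP give the zero-point and thermal terms; the temperature is 298.15 K. The first reaction's barrier in kcal/mol: electronic energy 73.3; with zero-point energy 71.2; enthalpy 70.8; free energy (harmonic, 1 atm) 72.0; free energy (low modes after Grimme, 1 M) 71.8. From electronic energy to free energy, the second reaction's barrier in kcal/mol reads 74.6, 70.9 (zero-point energy added), 71.0 (enthalpy), 70.8 (free energy, harmonic, 1 atm), 70.7 (free energy, low modes after Grimme, 1 M).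

What does the zero-point energy do to each barrier? In the calculation, adding zero-point energy moves the second reaction's barrier by -3.7 kcal/mol and the first reaction's by -2.1 kcal/mol: the second reaction's step is the lower by 1.6 kcal/mol. What happens on the way from enthalpy to free energy? From enthalpy to free energy (harmonic, 1 atm) the first reaction's barrier shifts by +1.2 kcal/mol and the second reaction's by -0.2 kcal/mol; 1.4 kcal/mol lies between the two steps, and the higher one is the first reaction's. Is either zero-point step unusual among computed reactions of its own sort? -2.1 kcal/mol is the first reaction's zero-point step; the 4,051 computed reactions from one molecule with no hydrogen among the atoms whose bonds form or break have a median of -1.8 kcal/mol, with the first tenth at -3.3 kcal/mol and the last at -0.8 kcal/mol: it lies between the two tenths. -3.7 kcal/mol is the second reaction's zero-point step; the 2,900 computed reactions from one molecule with a hydrogen among the atoms whose bonds form or break have a median of -3.7 kcal/mol, with the first tenth at -5.5 kcal/mol and the last at -2.6 kcal/mol: it lies between the two tenths. Does the standard state matter for the final entry of each line? A move of the standard state from 1 atm to 1 M changes neither free-energy barrier: one species goes in and one saddle point comes out in each reaction. Which barrier stands above the other at the start of the line, and which at its end? Set side by side, in electronic energy the second reaction's barrier is the higher by 1.3 kcal/mol; in free energy (low modes after Grimme, 1 M) the first reaction's is, by 1.1 kcal/mol: the order has turned round. How often do pairs of this kind show the same ordering of the zero-point steps? As in 81 of 100 pairs of this kind, the reaction with a hydrogen among the atoms whose bonds form or break has the lower zero-point step.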